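Start with the groups you can read off this drawing: `C[C@@H:8]1[CH:6]=[C:5](c2ccccc2)[CH2:9][O:4][C:3]1=O>>C/[CH:8]=[CH:6]/[C:5](c1ccccc1)=[CH2:9].O=[C:3]=[O:4]`. What sits on the reacting atoms? C8 bears a methyl group and one hydrogen, C5 bears a phenyl group, C6 bears one hydrogen, C9 is a methylene carbon bonded to the ring oxygen O4, and C3 is the carbonyl carbon of the ester group.

As drawn, from left to right, this step is a retro-hetero-Diels-Alder loss of carbon dioxide from a 3,6-dihydro-2-pyranone to a diene.

Now walk around the reactant with me. The ring has six members: C3, O4, C9, C5, C6 and C8, and the bond from C8 back to C3 closes it. Its one carbon-carbon double bond lies between C6 and C5. C8 is the stereocentre, carrying hydrogen, the methyl group, C6 and C3.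

Which bonds must break? Two of them: C8-C3, which joins the stereocentre to the carbonyl carbon, and C9-O4, which joins the methylene carbon to the ester oxygen. They stand on either side of the O4-C3 link, and with both gone the ring is open and C3 leaves with its two oxygens as carbon dioxide. Does a bond form between atoms that were apart in the reactant? None does; every other change lies in a bond already there.

So what is new in the products? C8-C6 rises to a double bond, C5-C9 rises to a double bond, C6-C5 drops to a single bond, and O4-C3 rises to a double bond. C8 now bears its methyl group and one hydrogen on a double bond drawn trans, C5 bears the phenyl group, C9 is a terminal methylene carbon, and C3 bears two doubly bonded oxygens.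

Geometries from B3LYP-D3(BJ)/def2-SVP; on them electronic energies in the gas phase, barriers from the reactant at its lowest located minimum. From B3LYP-D3(BJ)/def2-SVP to ωB97M-V/def2-TZVP this step's barrier goes from 39.8 kcal/mol to 45.3 kcal/mol: by +5.5 kcal/mol. That move has a median of +5.8 kcal/mol in its class (476 steps computed alike) and runs from +4.9 kcal/mol to +7.3 kcal/mol in eight of ten: this step lies inside that span. The barrier at B3LYP-D3(BJ)/def2-SVP with the class's median added came within 1.5 kcal/mol of the barrier at ωB97M-V/def2-TZVP in eight of ten or more of these steps: allow for as much on a next step of the class. Tried on this step: 45.6 kcal/mol expected, 45.3 kcal/mol found at ωB97M-V/def2-TZVP: off by 0.3 kcal/mol, inside the allowance.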